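As drawn in `C[C@H:5]1[CH:9]=[C:3](c2ccc(Br)cc2)[CH2:4][S:6]1(=O)=O>>C/[CH:5]=[CH:9]\[C:3](c1ccc(Br)cc1)=[CH2:4].O=[S:6]=O`, sulfur S6 carries two oxygen atoms and stands between two saturated ring carbons: C5, a stereogenic carbon bearing a methyl group and one hydrogen, and C4, a methylene carbon. Next to C4 lies C3, which bears a phenyl ring with bromine in the para position and is joined by a double bond to C9, a carbon with one hydrogen and the neighbour of C5. The reactant is a cyclic sulfone whose five-membered ring holds four carbons and one sulfur. The drawing gives the bonds that change, and it gives no sequence for them. In the reaction the sulfur leaves the ring: C5-S6 breaks and C4-S6 breaks, and S6 departs with its two oxygen atoms as sulfur dioxide. In the carbon chain that remains, C9-C3 drops to a single bond, C5-C9 rises to a double bond and C3-C4 rises to a double bond. The organic product is an open-chain diene with a methylene end at C4, and the methyl-bearing carbon C5 is now part of a double bond drawn in the (Z) form, its tetrahedral stereocentre gone.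

This reaction's class has a card (the numbers of one class's reactions, counted together), which rests on 35 reactions of our own computing; each is, as drawn, a cheletropic loss of sulfur dioxide from a 3-sulfolene to a diene; all of them start from a 3-sulfolene with a methyl group on a saturated ring carbon and a group on a double-bond carbon; for each the path counted is the one that forms the new stereogenic double bond in the (Z) form. From member to member of the card the group on the double-bond carbon farther from the methyl group changes; as drawn they differ in nothing else. Electronic energies throughout, at ωB97M-V/def2-TZVP//B3LYP-D3(BJ)/def2-SVP in the gas phase; barriers are measured from the minimum at the reactant end of the path. The card's barriers: median 37.7 kcal/mol; eight in ten from 36.5 kcal/mol to 39.0 kcal/mol. Estimating each member by the median of all the others gives a mean absolute error of 0.9 kcal/mol, and 94% of the members come out within two kcal/mol. Made without this reaction, the estimate is 37.7 kcal/mol. Calculated, this reaction's barrier is 37.8 kcal/mol. Against the card's middle eight tenths this barrier lies inside the span. The estimate came out 0.1 kcal/mol too low, a miss smaller than the card's mean error of 0.9 kcal/mol. Of the two breaking bonds the card counts, in each reaction, the shorter and the longer; at the saddle point, the shorter breaking bond (C4-S6 here) spans 2.16 Å to 2.30 Å over the card's middle eight tenths, is estimated at 2.24 Å and calculated at 2.24 Å; the longer breaking bond (C5-S6 here) spans 2.42 Å to 2.52 Å over the card's middle eight tenths, is estimated at 2.47 Å and calculated at 2.45 Å.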